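Every bond stays in place across this step, and the start and the end are drawn alike; what changes is the arrangement of groups about a single axis. `[c:2]1([C:5](=[O:6])[NH:7][c:8]2[cH:3]c(C(C)(C)C)on2)n[nH]c(-c2ccccc2)[cH:4]1`, case A, has a pyrazole ring bearing a phenyl group attached to the carbonyl carbon C5, and its nitrogen N7 carries H7 and C8 of an isoxazole ring, which also holds a tert-butyl group. `c1([N+](=O)[O-])c[c:13]([C:16]([NH:10][c:12]2[n:9]cc(cc2Br)Br)=[O:15])[cH:11]cc1`, case B, has a benzene ring bearing a nitro group attached to the carbonyl carbon C16, and its nitrogen N10 carries H10 and C12 of a pyridine ring, which also holds bromine atoms.

The step, each time, is a turn around the carbon-nitrogen bond in an N-aryl amide. At both moving parts the nitrogen holds a hydrogen and an aromatic ring, and the carbonyl carbon holds another aromatic ring. The neural network potential OrbMol v2 supplied the energies and coordinates. The moving parts differ in their neighbours. C8 lies between a ring nitrogen and C3, which carries hydrogen, whereas C12 lies between the ring nitrogen N9 and a carbon bearing bromine.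

The isoxazole amide comes first. In the starting form C8 of case A stands on the side of O6, and in the final form H7 does. The torsion O6-C5-N7-H7 of case A moves from about 170° through 66° at the top of the barrier to about 10°. The torsion angle O6-C5-N7-C8 of case A is about 0° in the starting form, -61° at the top of the barrier and about -170° in the final form. At the top of the barrier both groups on N7 of case A lean toward O6, one on each face of the carbonyl plane. At the top of the barrier C5-N7 of case A comes to 1.45 Å; it is 1.38 Å in the starting form and 1.38 Å in the final form. The angle sum at N7 of case A is 360° in the starting form, about 335° at the top of the barrier and 360° in the final form. C5-O6 of case A moves from 1.21 Å through 1.20 Å at the top of the barrier to 1.21 Å. A turn about C5-C2 of case A comes with the motion; the twist about C5-C2 (zero when flat) of case A goes from about 30° in the starting form to about 0° at the top of the barrier and to about 50° in the final form. In the starting form the tilt about C8-N7, counted from flat, of case A is about 5°, at the top of the barrier about 40°, in the final form about 30°. The potential was built to copy ωB97M-V in def2-TZVPD.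

The pyridine amide follows the same sequence of points. In the starting form H10 of case B stands on the side of O15, and in the final form C12 does. The torsion angle O15-C16-N10-H10 of case B reads 78° at the top of the barrier, against about 10° in the starting form and about 160° in the final form. The dihedral angle O15-C16-N10-C12 of case B goes from about -150° in the starting form to -61° at the top of the barrier and to about -5° in the final form. At the top of the barrier H10 and C12 of case B straddle the carbonyl plane and lean toward O15. C16-N10 of case B moves from 1.39 Å through 1.45 Å at the top of the barrier to 1.39 Å. In the starting form the total of the bond angles around N10 of case B is 358°, at the top of the barrier about 345°, in the final form 358°. At the top of the barrier C16-O15 of case B comes to 1.20 Å; it is 1.21 Å in the starting form and 1.21 Å in the final form. A single transition state was located for each molecule, and others may exist. N10-C12 of case B turns as well on the way; the twist about N10-C12 (zero when flat) of case B goes from about 20° in the starting form to about 30° at the top of the barrier and to about 35° in the final form. A turn about C16-C13 of case B comes with the motion; the departure from flat about C16-C13 of case B moves from about 35° through about 5° at the top of the barrier to about 20°.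

Barriers start from the starting form, as gas-phase electronic energy. The computed path carries a barrier of 14.4 kcal/mol for case A. A single starting conformer stands behind each barrier. The step of case A ends 3.1 kcal/mol above its start, leaving 11.3 kcal/mol for the reverse step of case A. The other path has a barrier of 8.4 kcal/mol for case B. The second minimum of case B sits 1.4 kcal/mol above the first, with a return barrier of case B of 7.0 kcal/mol. Case A has the higher barrier, 6.0 kcal/mol above that of case B. The isoxazole and pyrazole rings of the one drawing stand against the pyridine and benzene rings of the other. These are different molecules, so a gap in barrier need not come from the axis alone.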